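The bonds to be made and broken stand in `C=CC[N+:1](=[CH2:3])[O-:9].CO/[CH:8]=[CH:7]/C>>C=CC[N:1]1[CH2:3][C@H:7](C)[C@@H:8](OC)[O:9]1`: C3-C7 forms, O9-C8 forms, C3-N1 drops to a single bond, C7-C8 drops to a single bond, and no bond breaks outright. As drawn, from left to right, this step is a 1,3-dipolar cycloaddition of a nitrone to an alkene.

The nitrone `C=CC[N+:1](=[CH2:3])[O-:9]` has N1 at its centre, drawn with a formal positive charge. Three groups surround N1: O9, drawn with a formal negative charge; C3, a methylene end joined to N1 by the double bond; and an allyl group, whose own double bond carries no label and stands unchanged in the product. N1-O9 is drawn as a single bond on both sides of the arrow. The alkene `C/[CH:7]=[CH:8]/OC` has its double bond between C7 and C8. C7 bears a methyl group and a hydrogen, C8 bears a methoxy group and a hydrogen, and the methyl and methoxy groups are drawn trans across the double bond. The two ends of the nitrone each meet one alkene carbon: C3 meets C7, the carbon with the methyl group, and O9 meets C8, the carbon with the methoxy group.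

The product `C=CC[N:1]1[CH2:3][C@H:7](C)[C@@H:8](OC)[O:9]1` holds a saturated five-membered ring of N1, C3, C7, C8 and O9, and the formal charges are gone. In that ring N1 bears the allyl group, C7 the methyl group and C8 the methoxy group, with C7 and C8 drawn as stereocentres. The transition state is exo, and at this saddle point the reacting atoms form a ring of five atoms. Endo and exo go by the alkene's methyl group here, and not by its ether group.

Barriers from the separated molecules, in electronic energy, in the gas phase, on geometries optimised at B3LYP-D3(BJ)/def2-SVP. At M06-2X/def2-TZVP this step's barrier is 12.9 kcal/mol, at ωB97M-V/def2-TZVP 11.7 kcal/mol: a move by -1.2 kcal/mol. Its class, 299 steps computed alike, has a median of -0.7 kcal/mol for that change, with eight of ten from -1.3 kcal/mol to -0.2 kcal/mol: this step lies inside that span. The barrier at M06-2X/def2-TZVP with the class's median added came within 0.6 kcal/mol of the barrier at ωB97M-V/def2-TZVP in eight of ten or more of these steps: allow for as much on a next step of the class. Tried on this step: 12.2 kcal/mol expected, 11.7 kcal/mol found at ωB97M-V/def2-TZVP: off by 0.5 kcal/mol, inside the allowance.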